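Faced with `c1ccc(F)c(c1)C(=O)c1sc(nc1)N(c1cccc(c1)C#N)[C:4]([O:9][C:8](C)([CH3:7])C)=[O:1]>>C[C:8](=[CH2:7])C.c1ccc(F)c(c1)C(c1sc(nc1)N(c1cc(ccc1)C#N)[C:4]([OH:1])=[O:9])=O`, the forecaster thought of O1 reaching back to take H7 from C7 with C8-O9 breaking. The reaction is a loss of isobutene from a tert-butyl carbamate. Let us read the board before we go on. C4 carries O1, O9 and a nitrogen, and C8 carries C7, two further methyl groups and O9. That nitrogen bears a cyano-substituted phenyl ring and a thiazole ring with a fluorinated aroyl group.

We keep following the forecaster's reasoning. The forecaster pictured a strongly polarized transition state, a tertiary carbocation paired tightly with a carbamate anion. It reasoned that C8-O9 would stretch well ahead of the hydrogen transfer. The forecaster argued that the two electron-poor rings would pull the nitrogen lone pair away from the carbonyl. That should make O1 less basic and slow proton capture. It should also make the departing carbamate a better leaving group. The forecaster judged this second effect to be the stronger one, and it expected a small net lowering relative to a simple alkyl carbamate. In the gas phase the forecaster expected the electronic barrier to stay high. It thought the loss of zero-point energy in the moving carbon-hydrogen bond would take some of that off. It reasoned that the entropy change would be small. The forecaster pictured the proton in flight between C7 and O1. It reasoned that the transfer would be late relative to the heterolysis but incomplete. It expected H7 to sit somewhat closer to C7 than to O1. The forecaster concluded with one figure for the free energy barrier and one length for each bond to H7.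

Now we turn to the calculation. A neural network potential named OrbMol v2 produced the energies and coordinates. The potential approximates ωB97M-V in def2-TZVPD. Electronic energies were corrected by a small network trained on related steps at the potential's target DFT level. The zero is the minimum on the reactant side, in gas-phase free energy (298 K, 1 atm, low modes after Grimme). For this step we find an activation barrier of 34.3 kcal/mol. The blind guess of 33.0 kcal/mol for the barrier lay 1.3 kcal/mol too low. The energy side also holds an 11.2 kcal/mol reaction energy from start to end of the path, the products lying together as one complex. The barrier belongs to one initial conformer.

Let us take the carbon-oxygen bond that breaks. We set C8-O9 at 1.47 Å at the reactant end beside C8-O9 at 2.32 Å in the transition structure. GFN2-xTB gave the bond orders, of Wiberg's kind. Around C4 and C8 we read C4-O1 with a bond order of 1.36 in the transition state, O9-C4 with a bond order of 1.50 and C8-O9 with a bond order of 0.12. On the isobutene side stands C8-C7 with a bond order of 1.37. For the moving hydrogen we read C7-H7 with a bond order of 0.55 and O1-H7 with a bond order of 0.25.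

Lengths for H7 come next on our board. On the carbon side we set C7-H7 at 1.09 Å at the start of the path beside a C7-H7 length of 1.24 Å in the transition structure. The guess of 1.28 Å for C7-H7 turned out 0.04 Å too long. On the oxygen side we set O1-H7 at 0.98 Å at the end of the path beside O1-H7 at 1.45 Å at the saddle. The guess of 1.35 Å for O1-H7 proved 0.10 Å too short. The correction enters the electronic energy only, and the thermal terms are the potential's own.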